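`C[O:9][C:7]COC(F)(F)F.C1CC1[SiH3:8]`

Start at the reacting atoms: C7 bears a methoxy group through O9 and a methylene arm that ends in a trifluoromethyl ether, and Si8 bears a cyclopropyl ring. The step as drawn: `C[O:9][C:7]COC(F)(F)F.C1CC1[SiH3:8]>>C[O:9][C@H:7](COC(F)(F)F)[SiH2:8]C1CC1`. The step drawn here, read from left to right, is an insertion of a singlet carbene into the Si-H bond of a hydrosilane. On the left stand two molecules. One is the carbene, with C7 drawn with just two bonds and with no hydrogen on it. The other is the cyclopropylsilane, with three hydrogens on Si8, one of them named H8. On the right stands one molecule that holds every atom of both. Two bonds are new on that side: C7-Si8 joins the two molecules, and C7-H8 gives C7 its hydrogen. One bond is gone: Si8-H8. H8 has changed partners, from Si8 to C7, and both new bonds end on C7. Si8 holds two hydrogens on the right, where it held three on the left, and its new bond runs to C7. C7 now has four bonds, to four different groups, and the product is drawn with a defined configuration at that centre. Each reaction energy is the difference between the separate, relaxed molecules of the two sides: what the product side has, less what the reactant side has; a single level serves throughout, B3LYP-D3(BJ)/def2-SVP in the gas phase, for geometries and harmonic frequencies too; the class is one in which two molecules become one; the free energies refer to 298.15 K and to ideal gases at 1 atm each; by the entropy term is meant minus the temperature times the step's change of entropy: plus where entropy falls, minus where it rises. For this step the calculation gives a reaction energy of -75.6 kcal/mol in electronic energy and of -59.6 kcal/mol in free energy: its correction is +16.0 kcal/mol. Two molecules end as one, so free motion has turned into vibration: the entropy term alone comes to +11.3 kcal/mol; the remaining +4.7 kcal/mol of the correction comes from zero-point energy and thermal enthalpy. For the 30,148 computed steps of whatever class in which two molecules become one, the largest with 28 non-hydrogen atoms, the corrections have their median at +18.1 kcal/mol; +16.0 kcal/mol to +19.8 kcal/mol holds four in five; so the rule by the count of molecules reads, for a step of no known class: its electronic reaction energy plus 18.1 kcal/mol, with 2.1 kcal/mol as the margin. That count is mostly of cycloadditions, though, and a whole class of any kind can lie outside its margin, often at about 15 kcal/mol. The 41 steps counted for this class have their median correction at +16.6 kcal/mol, and four in five of the corrections lie between +15.4 kcal/mol and +18.3 kcal/mol; the step told here stands inside that range. To estimate the reaction energy in free energy of a further step of this class, add 16.6 kcal/mol to its electronic reaction energy and allow a margin of 1.7 kcal/mol (how far that range reaches from its median: at least four in five of the counted steps stay within that margin); the two margins come from how far the corrections scatter; the error of the level itself is in neither. On this step, by the count of molecules alone, -75.6 kcal/mol plus 18.1 kcal/mol gives -57.5 kcal/mol, which lies 2.1 kcal/mol from the computed -59.6 kcal/mol: inside the count's margin of 2.1 kcal/mol. The class's rule yields -75.6 kcal/mol plus 16.6 kcal/mol, that is -59.0 kcal/mol, and leaves 0.6 kcal/mol to the computed -59.6 kcal/mol: inside the class's margin of 1.7 kcal/mol; here the class's rule comes nearer.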